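`Fc1cc(F)cc([C:3]#[N+:4][N-:9][CH:1]=[CH2:8])c1`

A difluorophenyl group sits on C3 and a vinyl group sits on N9 in the step `Fc1cc(F)cc([C:3]#[N+:4][N-:9][CH:1]=[CH2:8])c1>>Fc1cc(F)cc([C:3]2=[N:4][N:9]=[CH:1][CH2:8]2)c1`. The step drawn here, read from left to right, is a 1,5-electrocyclisation of an N-vinyl nitrile imine.

How are the reacting atoms joined in the reactant? They form an open chain of five atoms, running from C3 through N4 and N9 to C1 and C8. C3 is triply bonded to N4. N4 is singly bonded to N9, and N9 is singly bonded to C1. C1 is doubly bonded to C8, the terminal carbon of the chain. N4 carries a formal positive charge and N9 a formal negative charge.

What else do these atoms bear? C3 carries the aryl group, a six-membered carbon ring. The two fluorine atoms stand on that ring, each meta to the carbon attached to C3. C1 carries one hydrogen and C8 carries two. N4 and N9 carry no substituent.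

Which bonds change as drawn? The two ends of the chain meet: C3-C8 forms, and this is the one new bond. C3-N4 drops from a triple to a double bond. C1-C8 drops to a single bond. N9-C1 rises to a double bond. N9-N4 is drawn as a single bond on both sides.

What is new in the product? It is neutral and holds a five-membered ring of three carbon atoms and two nitrogen atoms. Within that ring, C8 is now a methylene group between C3 and C1, and C3 keeps the aryl group.

Both barriers count from the reactant at its lowest located minimum, at B3LYP-D3(BJ)/def2-SVP, with geometries and harmonic frequencies of that level, as an ideal gas at 298.15 K and 1 atm; in this class one molecule passes through the saddle point. From electronic to Gibbs free energy a barrier adds three changes: zero-point energy, thermal enthalpy, and entropy times minus the temperature. The barrier goes from 17.9 kcal/mol in electronic energy to 18.9 kcal/mol in free energy: by +1.0 kcal/mol. One molecule keeps its translation and nearly all its rotation: the entropy term alone comes to +2.4 kcal/mol. In the 99 reactions counted for this class the median correction is +0.7 kcal/mol, four in five from -0.1 kcal/mol to +1.2 kcal/mol; here it lies inside that range. A margin of 0.8 kcal/mol around the electronic barrier plus 0.7 kcal/mol took in at least four in five of these reactions: keep it for a further reaction. For this reaction the sum is 18.6 kcal/mol, the computed barrier 18.9 kcal/mol: a gap of 0.3 kcal/mol, inside the margin.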